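What could the forecaster see, and what was hidden? It had the two structures, `CNc1[cH:9][cH:6][nH:1]n1` and `CNC1=N[NH+]=[C-]C1`, the list of bonds that change, and the method. It had no energy, no distance and no bond order from the calculation.

The drawn structures say this much. H6 sits on the ring carbon C6, the neighbour of the ring nitrogen N1. In the step the C6-H6 bond breaks and the C9-H6 bond forms on the adjacent ring carbon. C9 then bears two hydrogens, N1 is drawn with a positive formal charge and C6 with a negative one. The three reacting atoms C6, H6 and C9 make a ring of three atoms at the transition state.

How did the forecast run from there? The forecaster reasoned that a hydrogen passing over a carbon-carbon bond would have to go through a costly bridging arrangement. It reasoned that the five-membered ring would give up its cyclic stabilisation in the product, so the step should cost much energy. The forecaster argued that the cationic nitrogen would steady the carbanionic carbon only in part. From a product thought to lie well above the reactant, the forecaster inferred a transition state toward the product side. It expected the old bond to H6 to be clearly stretched there, and it expected the new one to be close to its final length. The barrier, the forecaster thought, would be the cost of the reaction plus what the reverse shift would still need.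

What has to be known first is where H6 stands at the saddle point. The calculation starts from a C6-H6 distance of 1.09 Å at the reactant end of the path and ends with a C9-H6 distance of 1.10 Å at the product end of the path. Between these ends it finds C9-H6 at 1.32 Å and C6-H6 at 1.31 Å at the transition state. The saddle point carries a single imaginary frequency of 1267i cm-1, and along the path the bonds change in one stage.

How far have the two bonds changed? A definition is needed before that can be answered: by bond order is meant the Wiberg bond order in the IAO basis, by charge the IAO charge, at B3LYP-D3(BJ)/def2-SVP. The calculation gives a C9-H6 bond order of 0.44 at the transition state and a C6-H6 bond order of 0.46. By the same count, on average the two forming and breaking bonds stand at 50% of their change in bond order. What happens to the charge on the carbon that H6 leaves? The calculation gives C6 with a charge of -0.08 e at the reactant end of the path, and then C6 with a charge of -0.29 e at the transition state.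

Now the energies, and for them a convention: the level is M06-2X/def2-TZVP//B3LYP-D3(BJ)/def2-SVP in the gas phase and the energies are given in electronic energy, unless something else is named; a barrier is counted from the minimum at the reactant end of the path. The calculation gives a reaction energy of 44.6 kcal/mol in electronic energy between the minima at the two ends of the path at M06-2X/def2-TZVP//B3LYP-D3(BJ)/def2-SVP in the gas phase. The climb comes out as a 66.6 kcal/mol barrier in electronic energy above the minimum at the reactant end of the path at M06-2X/def2-TZVP//B3LYP-D3(BJ)/def2-SVP in the gas phase. Does the choice of functional move that number? As the calculation has it, on this one geometry the barrier in electronic energy above the minimum at the reactant end of the path in the gas phase comes to 67.1 kcal/mol at B3LYP-D3(BJ)/def2-SVP, 65.2 kcal/mol at ωB97M-V/def2-TZVP and 66.6 kcal/mol at M06-2X/def2-TZVP.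

The guesses can now be taken one by one. On the place of the saddle point: the blind forecast that the transition state would be late does not hold: the transition state is central. On the new bond: the blind forecast of 1.30 Å for C9-H6 at the transition state came out 0.02 Å too short, which counts as a hit. On the old bond: the forecast of 1.42 Å for C6-H6 came out 0.11 Å too long, which counts as a hit. On the height of the climb: the blind forecast of 72.0 kcal/mol for the barrier in electronic energy above the minimum at the reactant end of the path at M06-2X/def2-TZVP//B3LYP-D3(BJ)/def2-SVP in the gas phase came out 5.4 kcal/mol too high.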